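The forecaster could see the drawn structures, the bonds that change, the level and the medium. It could see no energy, length, bond order or charge from the calculation. The reaction as drawn is `C1CC[S:8]C1.C=CC[CH2:7][Br:9]>>C=CC[CH2:7][S+:8]1CCCC1.[Br-:9]`.

As drawn, from left to right, this step is a bimolecular alkylation of a sulfide by an alkyl halide to a sulfonium salt.

Partner A is `C1CC[S:8]C1`, which bears S8, and partner B is `C=CC[CH2:7][Br:9]`, which bears C7 and Br9. S8 stands in a five-membered ring between two carbons and bears no formal charge. C7 is the end carbon of a four-carbon chain and carries Br9, and the other end of that chain is a terminal double bond. S8-C7 forms and C7-Br9 breaks. On the right of the arrow, sulfur bears a formal positive charge and bromine stands alone as an anion.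

What barrier would such a step have? The forecaster reasoned that S8 should attack C7 from the side opposite Br9. It judged that a primary and unbranched C7 would leave that approach open. It expected the alkene two carbons away to act as a plain alkyl substituent. The forecaster thought that the sulfur of the ring should attack about as well as that of an open-chain sulfide. It judged that bromide would leave readily. The forecaster argued that the neutral pair should separate charge on the way up, and that the surrounding medium would keep the barrier within reach. It reasoned that ordering two molecules into one transition state should add to the cost in free energy. The forecaster concluded that the step should be a clean displacement, and it guessed a single figure for the barrier.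

What would the saddle point look like? The forecaster thought a sulfur-carbon bond should be long, and it expected S8-C7 to be stretched accordingly. It expected C7-Br9 to lengthen to the same figure. The forecaster reasoned that similar stretching of the two partial bonds and partly developed charge should place the transition state mid-path.

How high is the climb? Energies are given in free energy (harmonic, 1 M) at ωB97M-V/def2-TZVP//B3LYP-D3(BJ)/ma-def2-SVP (with p functions on hydrogen) in a conductor-like polarizable continuum model of acetonitrile, unless something else is named, and a barrier is counted from the complex of the two partners; the geometries were optimised in that medium too. For this step the calculation finds a barrier in free energy (harmonic, 1 M) above the complex of the two partners at ωB97M-V/def2-TZVP//B3LYP-D3(BJ)/ma-def2-SVP (with p functions on hydrogen) in a conductor-like polarizable continuum model of acetonitrile that comes to 20.9 kcal/mol. The blind forecast of 23.0 kcal/mol for the barrier in free energy (harmonic, 1 M) above the complex of the two partners at ωB97M-V/def2-TZVP//B3LYP-D3(BJ)/ma-def2-SVP (with p functions on hydrogen) in a conductor-like polarizable continuum model of acetonitrile was 2.1 kcal/mol too high. The step as a whole carries a -9.0 kcal/mol reaction energy in free energy (harmonic, 1 M) between the minima at the two ends of the path at ωB97M-V/def2-TZVP//B3LYP-D3(BJ)/ma-def2-SVP (with p functions on hydrogen) in a conductor-like polarizable continuum model of acetonitrile.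

How long is the breaking bond? The optimised structures have C7-Br9 measuring 1.99 Å at the reactant end of the path and C7-Br9 measuring 2.52 Å at the transition state. The forecast of 2.45 Å for C7-Br9 was 0.07 Å too short, which counts as a hit.

And the forming bond? The saddle point has S8-C7 measuring 2.55 Å. The forecast of 2.45 Å for S8-C7 was 0.10 Å too short, which counts as a hit. The path ends with S8-C7 measuring 1.84 Å at the product end of the path.

Where does the charge go? By bond order is meant the Wiberg bond order in the IAO basis, by charge the IAO charge, at B3LYP-D3(BJ)/ma-def2-SVP (with p functions on hydrogen). Sulfur carries -0.03 e on S8 at the reactant end of the path and 0.18 e on S8 at the transition state. The carbon has -0.24 e on C7 at the reactant end of the path and -0.12 e on C7 at the transition state. The bromine has -0.14 e on Br9 at the reactant end of the path and -0.63 e on Br9 at the transition state. Counted by molecule, partner A has given up 0.29 e of charge at the transition state, and partner B has taken up 0.29 e of charge at the transition state.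

How far have the bonds come at the saddle point? The calculation has an S8-C7 bond order of 0.35 at the transition state and a C7-Br9 bond order of 0.47. S8-C7 has made 36% of its change in bond order, and C7-Br9 has made 52% of its change in bond order. On average the two forming and breaking bonds stand at 44% of their change in bond order. The blind forecast that the transition state would be central holds: the saddle point is central.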